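In `CC(=O)N(C)[c:4]1ccc[c:3]([O:2][CH2:8][CH:5]=[CH2:10])[cH:1]1>>CC(=O)N(C)[C:4]1=CC=C[C:3](=[O:2])[C@@H:1]1[CH2:10][CH:5]=[CH2:8]`, the bond C1-C10 has to form and the bond O2-C8 has to break. The step drawn here, read from left to right, is a Claisen-type [3,3]-sigmatropic rearrangement of an allyl vinyl or allyl aryl ether, sulfide or amine.

What else differs between the two drawn structures? O2 is bonded to the ring carbon C3 and carries the allyl chain through C8, with C5 in the middle and C10 at its end. C1 is the ring carbon between C3 and C4, and C4 bears the amide nitrogen. In the product, C1 carries one hydrogen and the allyl chain, now tied through C10. C3-O2 rises to a double bond, and C8-C5 rises to a double bond as well. C5-C10 drops to a single bond. C1-C3 drops to a single bond, and so does C4-C1.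

What shape do the reacting atoms take? At the saddle point, O2, C3, C1, C10, C5 and C8 form a ring of six atoms with a chair shape, and C4-C1 lies outside that ring.

Where was this saddle point found? The saddle point and the minima on both sides were optimised at B3LYP-D3(BJ)/def2-SVP in the gas phase, and every other level named below is a single point on those geometries. How high is the barrier of this step? How much does the number differ from level to level? And what of the reaction energy?

Unless something else is named, an energy here is an electronic energy at B3LYP-D3(BJ)/def2-SVP in the gas phase and a barrier is counted from the reactant at its lowest located minimum. Five single points stand beside that level, and the shifts come before the barriers themselves.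

For the first single point, set against B3LYP-D3(BJ)/def2-SVP, B3LYP/6-31G(d)//B3LYP-D3(BJ)/def2-SVP raises the barrier, counted from the reactant at its lowest located minimum, by 2.6 kcal/mol; both barriers are in electronic energy in the gas phase. Next, set against B3LYP-D3(BJ)/def2-SVP, B3LYP-D3(BJ)/def2-TZVP//B3LYP-D3(BJ)/def2-SVP lowers the barrier, counted from the reactant at its lowest located minimum, by 1.8 kcal/mol; both barriers are in electronic energy in the gas phase. With the third single point, set against B3LYP-D3(BJ)/def2-SVP, PBE0-D3(BJ)/def2-SVP//B3LYP-D3(BJ)/def2-SVP raises the barrier, counted from the reactant at its lowest located minimum, by 3.2 kcal/mol; both barriers are in electronic energy in the gas phase. With the fourth, set against B3LYP-D3(BJ)/def2-SVP, ωB97M-V/def2-TZVP//B3LYP-D3(BJ)/def2-SVP raises the barrier, counted from the reactant at its lowest located minimum, by 6.1 kcal/mol; both barriers are in electronic energy in the gas phase. And with the fifth, set against B3LYP-D3(BJ)/def2-SVP, ωB97X-D/6-311+G(d,p)//B3LYP-D3(BJ)/def2-SVP raises the barrier, counted from the reactant at its lowest located minimum, by 4.6 kcal/mol; both barriers are in electronic energy in the gas phase.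

What are the barriers themselves, taken in that order behind the geometry's own level? On the geometries optimised at B3LYP-D3(BJ)/def2-SVP, the saddle point's and those of the minima on both sides, the barrier in electronic energy above the reactant at its lowest located minimum in the gas phase comes to 33.6 kcal/mol at B3LYP-D3(BJ)/def2-SVP, 36.2 kcal/mol at B3LYP/6-31G(d), 31.8 kcal/mol at B3LYP-D3(BJ)/def2-TZVP, 36.8 kcal/mol at PBE0-D3(BJ)/def2-SVP, 39.7 kcal/mol at ωB97M-V/def2-TZVP and 38.2 kcal/mol at ωB97X-D/6-311+G(d,p).

Now the reaction energy, from the reactant to the product. At the geometry's own level, the step has a reaction energy of 9.0 kcal/mol at B3LYP-D3(BJ)/def2-SVP in the gas phase, in electronic energy, between the reactant and the product, each at its lowest located minimum. The first single point yields a reaction energy of 11.9 kcal/mol at B3LYP/6-31G(d)//B3LYP-D3(BJ)/def2-SVP in the gas phase, in electronic energy, between the reactant and the product, each at its lowest located minimum. The second yields a reaction energy of 9.3 kcal/mol at B3LYP-D3(BJ)/def2-TZVP//B3LYP-D3(BJ)/def2-SVP in the gas phase, in electronic energy, between the reactant and the product, each at its lowest located minimum. For the third, the step has a reaction energy of 9.2 kcal/mol at PBE0-D3(BJ)/def2-SVP//B3LYP-D3(BJ)/def2-SVP in the gas phase, in electronic energy, between the reactant and the product, each at its lowest located minimum. For the fourth, it has a reaction energy of 9.0 kcal/mol at ωB97M-V/def2-TZVP//B3LYP-D3(BJ)/def2-SVP in the gas phase, in electronic energy, between the reactant and the product, each at its lowest located minimum. The fifth single point yields a reaction energy of 7.2 kcal/mol at ωB97X-D/6-311+G(d,p)//B3LYP-D3(BJ)/def2-SVP in the gas phase, in electronic energy, between the reactant and the product, each at its lowest located minimum.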